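I start at the reactant end of the path, with two separate molecules and every bond as drawn. The first is `[CH2:2]=[N+:3]([O-:9])C1CC1`. Its C2 is a methylene end, joined by a double bond to N3. N3 carries a formal plus charge, the oxygen O9 and a cyclopropyl ring. O9 carries a formal minus charge. The second is `C[C:6]#[C:1]c1cc(F)cc(F)c1`. Its C6 and C1 share a triple bond. C6 bears a methyl group. C1 bears a phenyl ring with two fluorine atoms.

Now I write down the whole change as drawn: `C1CC1[N+:3](=[CH2:2])[O-:9].C[C:6]#[C:1]c1cc(F)cc(F)c1>>C[C:6]1=[C:1](c2cc(F)cc(F)c2)[CH2:2][N:3](C2CC2)[O:9]1`.

As drawn, from left to right, this step is a 1,3-dipolar cycloaddition of a nitrone to an alkyne.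

I read the bonds off the right-hand side. Two bonds form: C2-C1 and O9-C6. C2, N3 and O9 make a chain of three atoms. C6 and C1 are the pair it must bridge. The two ends of that chain, C2 and O9, take up the new bonds. C2 goes to C1, the carbon with the aryl ring. O9 goes to C6, the carbon with the methyl group. C2-N3 drops to a single bond. C1-C6 is drawn triple on the left and double on the right. N3 and O9 carry no formal charge in the drawn product. The drawn product has a ring of five atoms. The cyclopropyl ring stays on N3.

I turn to the path itself, and I fix its terms. The level is B3LYP-D3(BJ)/def2-SVP in the gas phase, the energies are given in electronic energy and a barrier is counted from the complex of the two partners, unless something else is named. Bond orders are Wiberg bond orders in the IAO basis and charges are IAO charges.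

The pairs to watch are C2 with C1 and O9 with C6. 2% into the stretch of the path in which the bonds change, the electronic energy at B3LYP-D3(BJ)/def2-SVP in the gas phase stands at 9.3 kcal/mol above the complex of the two partners; C2-C1 is 2.72 Å long (bond order 0.05), O9-C6 is 2.47 Å long (0.07).

In the transition state the reacting atoms form a ring of five atoms. Where does the transition state lie? The transition state comes at 43% of the stretch of the path in which the bonds change.

How high is that saddle point? The calculation finds a barrier that comes to 18.4 kcal/mol in electronic energy above the complex of the two partners at B3LYP-D3(BJ)/def2-SVP in the gas phase. Beside it stands a barrier that comes to 20.1 kcal/mol in electronic energy above the complex of the two partners at ωB97M-V/def2-TZVP//B3LYP-D3(BJ)/def2-SVP in the gas phase.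

Is this saddle point early or late? Early or late is judged here by the bond orders: on average the two forming bonds have come 33% of their way at the transition state (early under 40%, late over 60%), which makes it early; the place on the way, in per cent of the stretch, is a second measure. The path has a single stage.

I go on past the saddle point and look at C2-C1 and O9-C6 again. 75% into the stretch of the path in which the bonds change, the electronic energy at B3LYP-D3(BJ)/def2-SVP in the gas phase stands at 2.3 kcal/mol below the complex of the two partners; C2-C1 is 1.75 Å long (bond order 0.81), O9-C6 is 1.69 Å long (0.77). The point at 75% of that stretch is not the path's end: its energy stands 36.1 kcal/mol above the minimum at the product end of the path. The whole step carries a reaction energy that comes to -38.4 kcal/mol in electronic energy between the minima at the two ends of the path at B3LYP-D3(BJ)/def2-SVP in the gas phase.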